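How high is the barrier of this step, and which number should I quote as "the barrier"?

Start with what the drawing tells you: `CN(C)C(=O)[C:4]1([S@:5](C)=[O:8])CC[CH2:3]1>>CN(C)C(=O)[C:4]1=[CH:3]CC1.C[S:5][OH:8]`. The reactant contains a four-membered ring. Within that ring, C4 carries the dimethylamide group and also the sulfur S5, which bears a methyl group and the oxygen O8. Its neighbour C3 carries H3. As drawn, H3-O8 forms, H3-C3 breaks and C4-S5 breaks, while C3-C4 rises to a double bond and S5-O8 drops to a single bond. The right side holds two separate molecules.

As drawn, from left to right, this step is a sulfoxide syn elimination.

Now let us reason from those structures, as a forecaster did with no calculation in hand. The forecaster reasoned that the ring would hold H3 and the sulfur group close together at little cost. It expected the dimethylamide group to stabilize the carbanion character that C4 would acquire. The barrier should therefore lie a little below that of an unactivated acyclic sulfoxide. For the overall energy, the forecaster reasoned that the bonds lost and gained would roughly cancel. It thought that conjugation of the new double bond with the amide carbonyl would help, and that placing this bond in the small ring would cost energy. The forecaster expected a reaction energy modestly uphill.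

Now we need a convention. Unless something else is named, barriers are counted from the reactant at its lowest located minimum and given in electronic energy, in the gas phase, at ωB97M-V/def2-TZVP//B3LYP-D3(BJ)/def2-SVP.

Our starting point is the bare saddle point, and the calculation arrives at a barrier of 38.2 kcal/mol at ωB97M-V/def2-TZVP//B3LYP-D3(BJ)/def2-SVP in the gas phase, in electronic energy, above the reactant at its lowest located minimum. The blind forecast of 27.0 kcal/mol for the barrier in electronic energy above the reactant at its lowest located minimum at ωB97M-V/def2-TZVP//B3LYP-D3(BJ)/def2-SVP in the gas phase proved 11.2 kcal/mol too low.

That is one answer to your question, and there are others for the same saddle point. Zero-point energy is the vibrational energy that a molecule keeps even in its lowest vibrational state. With that term included, the step has a barrier of 34.0 kcal/mol at ωB97M-V/def2-TZVP//B3LYP-D3(BJ)/def2-SVP in the gas phase, in electronic energy with zero-point energy, above the reactant at its lowest located minimum. Thermal terms come next, and the step shows a barrier of 34.1 kcal/mol at ωB97M-V/def2-TZVP//B3LYP-D3(BJ)/def2-SVP in the gas phase, in enthalpy, above the reactant at its lowest located minimum. One further stage gives a barrier of 33.6 kcal/mol at ωB97M-V/def2-TZVP//B3LYP-D3(BJ)/def2-SVP in the gas phase, in free energy (harmonic, 1 atm), above the reactant at its lowest located minimum. Treating the low modes differently gives a barrier of 33.6 kcal/mol at ωB97M-V/def2-TZVP//B3LYP-D3(BJ)/def2-SVP in the gas phase, in free energy (low modes after Grimme, 1 atm), above the reactant at its lowest located minimum. Changing the standard state as well gives a barrier of 33.6 kcal/mol at ωB97M-V/def2-TZVP//B3LYP-D3(BJ)/def2-SVP in the gas phase, in free energy (low modes after Grimme, 1 M), above the reactant at its lowest located minimum.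

Finally, let us see where the step leads. The path ends with a 6.0 kcal/mol reaction energy at B3LYP-D3(BJ)/def2-SVP in the gas phase, in electronic energy, between the minima at the two ends of the path. The calculation also reports a 15.5 kcal/mol reaction energy at ωB97M-V/def2-TZVP//B3LYP-D3(BJ)/def2-SVP in the gas phase, in electronic energy, between the minima at the two ends of the path. Last comes a 25.2 kcal/mol reaction energy at ωB97M-V/def2-TZVP//B3LYP-D3(BJ)/def2-SVP in the gas phase, in electronic energy, between the separate, relaxed molecules of the two sides. The blind forecast of 9.0 kcal/mol for the reaction energy in electronic energy between the separate, relaxed molecules of the two sides at ωB97M-V/def2-TZVP//B3LYP-D3(BJ)/def2-SVP in the gas phase proved 16.2 kcal/mol too low.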